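`C/[N:1]=[C:4](\C)[O:9][c:6]1cccc(C(=O)C(F)(F)F)c1`

Methyl groups sit on N1 and on C4 in the reaction as drawn, `C/[N:1]=[C:4](\C)[O:9][c:6]1cccc(C(=O)C(F)(F)F)c1>>C[N:1]([C:4](C)=[O:9])[c:6]1cccc(C(=O)C(F)(F)F)c1`. As drawn, from left to right, this step is a Chapman rearrangement. The reactant is an aryl imidate. C4 carries its methyl group, a double bond to N1 and a single bond to O9, and O9 links C4 to C6. The methyl group on N1 and the methyl group on C4 stand on the same side of the N1-C4 double bond. C6 is a carbon of a benzene ring, and in the reactant it is bonded to O9 and to two ring carbons, each of which carries hydrogen. The ring position meta to C6 bears a trifluoroacetyl group, whose carbonyl carbon is joined to the ring and to a trifluoromethyl group. In the reactant, N1 and C6 are three bonds apart, through C4 and O9. Reactant and product are isomers, and neither bears a formal charge. The product is an amide: N1 carries three carbon substituents, namely its methyl group, C4 and C6, while C4 carries its methyl group and a double bond to O9. Between the two structures, C6-N1 forms and C6-O9 breaks. O9-C4 rises to a double bond, and C4-N1 drops to a single bond. Every structure stays as optimised in the gas phase; a solvent model changes the energy alone; one level serves throughout, B3LYP-D3(BJ)/def2-SVP, and the energies are electronic; each barrier stands above the reactant at its lowest located minimum. This step's barrier is 38.9 kcal/mol in the gas phase and 37.0 kcal/mol in a conductor-like polarizable continuum model of toluene, a shift of -1.9 kcal/mol with the change of medium. Across the 151 steps counted in this class, the shift of the barrier has -1.1 kcal/mol as its median and -1.9 kcal/mol to -0.6 kcal/mol as the span of eight in ten; this step, itself counted, lies at the lower edge of that span. Where a further step of this class comes in, take 1.1 kcal/mol off the value in the gas phase, and the result estimates that step's barrier in the conductor-like model of toluene, plus or minus 0.8 kcal/mol (so far does the span reach from its median); what the margin covers is the shift's spread among the counted steps, not a model's error; with 0.8 kcal/mol of margin on 1.1 kcal/mol, eight cases of ten share the sign of the shift, while its size runs from -1.9 kcal/mol to -0.6 kcal/mol. This step's barrier by the rule is 38.9 kcal/mol less 1.1 kcal/mol, which is 37.8 kcal/mol; in the conductor-like model of toluene the calculation finds 37.0 kcal/mol, a distance of 0.8 kcal/mol, inside the margin; with nothing taken off the gap would be 1.9 kcal/mol.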